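The bonds to be made and broken stand in the drawing `C1CCC([C@:2]2([N+:8](=[O:7])[O-:4])CCC[CH2:9]2)C1>>[O:7]=[N:8][OH:4].C1CCC([C:2]2=[CH:9]CCC2)C1`: H9-O4 is new on the product side, and H9-C9 and C2-N8 are gone. The step drawn here, read from left to right, is a five-centre loss of nitrous acid from a nitroalkane.

The left side holds one molecule, a nitroalkane made of two cyclopentane rings joined by a carbon-carbon single bond. C2 is a quaternary ring carbon: it bears the nitro group through N8, the other ring as a cyclopentyl substituent, and no hydrogen. C9, a methylene carbon of the same ring and bonded to C2, carries H9 and a second hydrogen. In the nitro group, N8 is drawn with a formal plus charge, O4 with a formal minus charge, and O7 as a doubly bonded oxygen. Along the drawn bonds, the chain from H9 to O4 runs through C9, C2 and N8, five atoms in all, and the new bond H9-O4 closes that chain.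

The right side holds two molecules. One is nitrous acid, `[O:7]=[N:8][OH:4]`, which contains N8, O7 and O4, with the former H9 now a hydroxyl hydrogen on O4 and with formal charges gone. The other is the alkene `[CH:9]1=[C:2](C2CCCC2)CCC1`, a cyclopentene with the cyclopentyl ring on C2. In it C9-C2 rises to a double bond, and C9 is left with one hydrogen.

The level is B3LYP-D3(BJ)/def2-SVP in the gas phase, for geometries and harmonic frequencies too; throughout this class one molecule becomes two; both reaction energies are differences between the separate, relaxed molecules of the two sides, product side less reactant side. For this step the calculation gives a reaction energy of 25.9 kcal/mol in electronic energy and of 21.6 kcal/mol with zero-point energy: its correction is -4.3 kcal/mol. Zero-point energy is what vibrations hold even at absolute zero; where one molecule splits, some of its vibrations turn into translation and rotation of the two parts, which takes from the product side's zero-point energy. Whatever the class, over 8,144 computed steps in which one molecule becomes two, the largest with 24 non-hydrogen atoms, around a median of -3.8 kcal/mol, four in five of the corrections lie from -5.0 kcal/mol to -2.4 kcal/mol; so a step of no known class is estimated by its electronic reaction energy less 3.8 kcal/mol, with 1.4 kcal/mol as the margin. The 66 steps counted for this class have their median correction at -4.3 kcal/mol, and four in five of the corrections lie between -4.7 kcal/mol and -3.8 kcal/mol; this step lies inside that range. The class's rule gives a further step's reaction energy with zero-point energy as its electronic reaction energy less 4.3 kcal/mol, give or take 0.5 kcal/mol (how far that range reaches from its median); what the margin covers is the correction's spread, not the error of a reaction energy. The coarser rule, worked on this step, gives 22.1 kcal/mol where the calculation has 21.6 kcal/mol: 0.5 kcal/mol apart, inside the coarser rule's margin of 1.4 kcal/mol. With the class's median, 25.9 kcal/mol less 4.3 kcal/mol, the estimate for this step, 21.6 kcal/mol, meets the computed value to the tenth; of the two the class's rule lands nearer.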